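Start with what the forecaster could see, and what not. It had the two drawn structures, `[CH2:4]=[CH:1][CH2:12][O:3][c:8]1[cH:7][cH:11][cH:13][c:5](C2CC2)[cH:2]1` and `C=CC[C@H]1C(=O)C=CC=C1C1CC1`, the list of bonds that change, and the chair shape that was asked about. It had no energy, no length and no bond order. You are in the same position for the next minute, so look at the drawing with me.

What has to happen? The allyl group hangs on O3 through C12, and its other end is C4. The ring carbon C2 lies between C8, which bears the oxygen, and C5, which bears the cyclopropyl group. O3-C12 breaks and C2-C4 forms. The atoms O3, C8, C2, C4, C1 and C12 make up the ring of six at the saddle point, and the remaining ring bonds rearrange outside it.

How did the reasoning go from there? The forecaster reasoned that the benzene ring would have to give up part of its special stabilisation on the way to the saddle point, and it expected this to push the barrier above that of a plain allyl vinyl ether. The forecaster thought the cyclopropyl group would help bonding at C2 as a mild donor, and it thought the group would also get in the way of the approaching allyl fragment. It expected these two effects to cancel, so that the barrier should stay near that of the unsubstituted parent. On the geometry, the forecaster argued that the breaking bond to oxygen should be further along than the new carbon-carbon bond. It reasoned that oxygen would steady the developing positive character on the allyl fragment (a mistake, since a departing oxygen draws electrons from that fragment and steadies negative charge on its own side), and that the ring carbon would be reluctant to give up its place in the benzene ring. The forecaster concluded that the saddle point would be neither early nor late but central.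

Now the calculation, beginning with the geometry. For the new bond, the optimised saddle point has a C2-C4 distance of 2.20 Å at the transition state. The forecast of 2.25 Å for C2-C4 is 0.05 Å longer than the calculated value and counts as a hit. And the bond to oxygen? It starts from an O3-C12 distance of 1.42 Å at the reactant end of the path and stands at an O3-C12 distance of 2.10 Å at the transition state. Concerning this second length, the forecast of 1.95 Å for O3-C12 is 0.15 Å shorter than the calculated value and counts as a hit.

How far has each bond come? A word on terms before that: by bond order is meant the Wiberg bond order in the IAO basis, by charge the IAO charge, at B3LYP-D3(BJ)/def2-SVP. In these terms C2-C4 has made 40% of its change in bond order at the transition state, while O3-C12 has made 68% of its change in bond order. You can also ask for the mean: on average the two forming and breaking bonds stand at 54% of their change in bond order. The blind forecast that the transition state would be central holds: the saddle point is central.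

That leaves the height of the climb. The convention is this: the level is PBE0-D3(BJ)/def2-TZVP//B3LYP-D3(BJ)/def2-SVP in the gas phase and the energies are given in electronic energy, unless something else is named; a barrier is counted from the reactant at its lowest located minimum. The energy of the saddle point corresponds to a barrier of 35.1 kcal/mol in electronic energy above the reactant at its lowest located minimum at PBE0-D3(BJ)/def2-TZVP//B3LYP-D3(BJ)/def2-SVP in the gas phase. As for the height, the blind forecast of 31.5 kcal/mol for the barrier in electronic energy above the reactant at its lowest located minimum at PBE0-D3(BJ)/def2-TZVP//B3LYP-D3(BJ)/def2-SVP in the gas phase lies 3.6 kcal/mol under the calculated value.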